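All four paths start from the same two molecules, the diene `F[C:8]([CH:9]=[CH2:2])=[CH2:1]`, with fluorine on C8, and the aldehyde `CC/[CH:6]=[CH:4]/C=O`, with the formyl group on C4 and the ethyl group on C6. All four also make the same kind of change. Two new carbon-carbon bonds form, and a six-membered ring closes in one step. C9-C8 rises to a double bond. C2-C9 drops to a single bond, C8-C1 drops to a single bond, and C4-C6 drops to a single bond. At each transition state the reacting atoms form a ring of six atoms, and in all four the aldehyde's carbonyl group is s-cis to the reacting double bond beside it.

What, then, is different? Two choices are open. The first is which end of the diene meets which carbon of the aldehyde. The meta paths make C2-C6 and C1-C4, and the para paths make C2-C4 and C1-C6. The second choice is the name exo or endo, which divides each pair. That gives `CC[C@@H]1CC=C(F)C[C@H]1C=O` on the exo meta path, `CC[C@H]1CC(F)=CC[C@@H]1C=O` on the endo para path, `CC[C@@H]1CC(F)=CC[C@H]1C=O` on the exo para path and `CC[C@H]1CC=C(F)C[C@@H]1C=O` on the endo meta path. The exo and endo products of each pair are drawn as mirror images, but the hand shown is arbitrary, since each path gives both enantiomers.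

A sceptic wants three things settled. How far have the new bonds come at each transition state? How high is each barrier? Can the calculation separate the paths at all? Talk of progress needs a definition: by bond order is meant the Wiberg bond order in the IAO basis, by charge the IAO charge, at B3LYP-D3(BJ)/def2-SVP.

Start with the exo meta path. How far apart are the reacting carbons at its saddle point? The optimised structure has 2.04 Å for C2-C6 and 2.50 Å for C1-C4 at the transition state of the exo meta path. Any height needs a stated basis: the level is ωB97M-V/def2-TZVP//B3LYP-D3(BJ)/def2-SVP in the gas phase and the energies are given in electronic energy, unless something else is named; a barrier is counted from the separated molecules. In the calculation this path comes to a 21.0 kcal/mol barrier in electronic energy above the separated molecules at ωB97M-V/def2-TZVP//B3LYP-D3(BJ)/def2-SVP in the gas phase on the exo meta path.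

The endo para path makes the other pair of bonds. Here the computed geometry shows 2.54 Å for C2-C4 and 2.06 Å for C1-C6 at the transition state of the endo para path. Its energy is the next thing to ask for, and the calculation gives a 20.2 kcal/mol barrier in electronic energy above the separated molecules at ωB97M-V/def2-TZVP//B3LYP-D3(BJ)/def2-SVP in the gas phase on the endo para path.

The exo para path makes that same pair under the other name. What distances does it have? The optimised geometry holds 2.55 Å for C2-C4 and 2.04 Å for C1-C6 at the transition state of the exo para path. Computed from the same starting point, this path has a 19.3 kcal/mol barrier in electronic energy above the separated molecules at ωB97M-V/def2-TZVP//B3LYP-D3(BJ)/def2-SVP in the gas phase on the exo para path.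

The endo meta path returns to the bonds of the exo meta path. Its structure has 2.05 Å for C2-C6 and 2.49 Å for C1-C4 at the transition state of the endo meta path. For this path the computed value is a 20.4 kcal/mol barrier in electronic energy above the separated molecules at ωB97M-V/def2-TZVP//B3LYP-D3(BJ)/def2-SVP in the gas phase on the endo meta path.

Can these values be told apart? Together they cover a range of 1.7 kcal/mol between the lowest and the highest value of the barrier in electronic energy above the separated molecules at ωB97M-V/def2-TZVP//B3LYP-D3(BJ)/def2-SVP in the gas phase in the series. The two para paths are the pair to test: the barrier in electronic energy above the separated molecules at ωB97M-V/def2-TZVP//B3LYP-D3(BJ)/def2-SVP in the gas phase of the endo para path and that of the exo para path lie 0.9 kcal/mol apart, which counts as about the same. The exo para path and the endo para path lie too close to name a winner.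

Each remaining pair needs its own check. Across the two exo paths, the barrier in electronic energy above the separated molecules at ωB97M-V/def2-TZVP//B3LYP-D3(BJ)/def2-SVP in the gas phase on the exo para path, 19.3 kcal/mol, is lower than that on the exo meta path, 21.0 kcal/mol. Across the two meta paths, the barrier in electronic energy above the separated molecules at ωB97M-V/def2-TZVP//B3LYP-D3(BJ)/def2-SVP in the gas phase on the exo meta path, 21.0 kcal/mol, and that on the endo meta path, 20.4 kcal/mol, are about the same. Across the two endo paths, the barrier in electronic energy above the separated molecules at ωB97M-V/def2-TZVP//B3LYP-D3(BJ)/def2-SVP in the gas phase on the endo meta path, 20.4 kcal/mol, and that on the endo para path, 20.2 kcal/mol, are about the same.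

Which new bond has come further in each structure? For the meta pair, at the transition state of the exo meta path, C2-C6 is further along than C1-C4, and at the transition state of the endo meta path, C2-C6 is further along than C1-C4. For the para pair, at the transition state of the exo para path, C1-C6 is further along than C2-C4, and C1-C6 is further along than C2-C4 at the transition state of the endo para path.

Where along the path do these structures stand? In the calculation, the transition state is early in all four paths.

One question remains, and it concerns the two sides of each reaction: how do they compare in energy? Computed for the four products, in rising order of the reaction energy in electronic energy between the separate, relaxed molecules of the two sides at ωB97M-V/def2-TZVP//B3LYP-D3(BJ)/def2-SVP in the gas phase: the endo para path, -43.0 kcal/mol, and the exo para path, -43.0 kcal/mol, and the endo meta path, -42.5 kcal/mol, and the exo meta path, -42.5 kcal/mol, about the same.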